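`Cl[C:6]1=[CH:5][C:3](=[O:8])[C:9](=[O:7])[O:1]1`

Notes on the ring fragmentation, chloro against trimethylsilyl. The ring has five atoms: O1, C6, C5, C3 and C9. C9 carries the carbonyl oxygen O7 and sits between O1 and C3, while C3 carries O8. The one thing that varies is the group on C6, a chlorine in `[O:8]=[C:3]1[CH:5]=[C:6](Cl)[O:1][C:9]1=[O:7]` and a trimethylsilyl group in `C[Si](C)(C)[C:6]1=[CH:5][C:3](=[O:8])[C:9](=[O:7])[O:1]1`. C6 is joined to O1 and C5, and O1 is joined to C9, the atom that leaves. O1-C9 and C9-C3 both break, C9 goes off with O7 as carbon monoxide, and the remaining atoms open to a chain. In that chain O1-C6 and C3-C5 rise to double bonds and C5-C6 drops to a single bond, so the group stands on a reacting atom. In the carbon monoxide, C9-O7 rises to a triple bond.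

The forecaster reasoned that a chloro group on C6 would pull electron density away from O1, and that O1 would then release C9 with more difficulty. It thought that a trimethylsilyl group would stabilize positive charge building at C6. It expected the trimethylsilyl member to have the lower barrier, and it reasoned that a group acting mainly through O1 would keep the gap between the members in check.

Barriers are counted from the reactant at its lowest located minimum; unless something else is named they are given in electronic energy, in the gas phase, at ωB97M-V/def2-TZVP//B3LYP-D3(BJ)/def2-SVP. The blind forecast that the trimethylsilyl member would have the lower barrier does not hold: the barrier in electronic energy above the reactant at its lowest located minimum at ωB97M-V/def2-TZVP//B3LYP-D3(BJ)/def2-SVP in the gas phase for the chloro member, 18.4 kcal/mol, is lower than that for the trimethylsilyl member, 31.2 kcal/mol. On the size of the gap, the blind forecast of 3.0 kcal/mol for the gap by which the trimethylsilyl member would lie below the other, both barriers taken in electronic energy above the reactant at its lowest located minimum at ωB97M-V/def2-TZVP//B3LYP-D3(BJ)/def2-SVP in the gas phase, came out 15.8 kcal/mol too large. In the calculation, the barrier in electronic energy above the reactant at its lowest located minimum at ωB97M-V/def2-TZVP//B3LYP-D3(BJ)/def2-SVP in the gas phase of the trimethylsilyl member lies 12.8 kcal/mol above that of the chloro member. For comparison, the barrier in electronic energy above the reactant at its lowest located minimum at B3LYP-D3(BJ)/def2-SVP in the gas phase for the chloro member, 17.6 kcal/mol, is lower than that for the trimethylsilyl member, 29.7 kcal/mol.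

Now the two transition states, one bond at a time. The group on C6 stands next to O1, and O1 holds C9 through O1-C9. That bond is the place to start. O1-C9 at the transition state of the trimethylsilyl member, 2.05 Å, is shorter than that bond at the transition state of the chloro member, 2.13 Å. Then C9-C3, the other bond to C9. C9-C3 at the transition state of the chloro member, 1.91 Å, is shorter than that bond at the transition state of the trimethylsilyl member, 2.10 Å.

Bond orders next. Bond orders are Wiberg bond orders in the IAO basis, at B3LYP-D3(BJ)/def2-SVP. The two breaking bonds have made 62% of their change in bond order on average at the transition state of the chloro member, and the two breaking bonds have made 67% of their change in bond order on average at the transition state of the trimethylsilyl member. Within the chloro member, O1-C9 is further along than C9-C3 at the transition state of the chloro member. Next, how evenly the two bonds change. The synchronicity at the transition state of the chloro member, 0.72, is smaller than that at the transition state of the trimethylsilyl member, 0.90. On the place of the saddle point along the path, the transition state is late in both members.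

Where does the step end, with carbon monoxide and the open chain apart? The reaction energy in electronic energy between the separate, relaxed molecules of the two sides at ωB97M-V/def2-TZVP//B3LYP-D3(BJ)/def2-SVP in the gas phase for the chloro member, 1.8 kcal/mol, is lower than that for the trimethylsilyl member, 18.0 kcal/mol.

Does the C9-C3 distance at the transition state go along with the barrier here?

In this pair the lower barrier in electronic energy above the reactant at its lowest located minimum at ωB97M-V/def2-TZVP//B3LYP-D3(BJ)/def2-SVP in the gas phase goes with the shorter C9-C3 distance at the transition state.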